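Before any number is trusted, what do the drawn structures say? In `CC[CH:5]=[N+:4]=[N-:8]` the carbon C5 carries an ethyl group and one hydrogen, and it is joined through a double bond to N4, which bears the formal positive charge. N4 is joined in turn to the terminal N8, which bears the formal negative charge. In `C[C:7]1=[C:6](C)C(=O)OC1=O` the carbons C7 and C6 share a double bond inside a ring of five atoms. Each of them carries a methyl group, and each stands next to a carbonyl carbon; the two carbonyl groups are bridged by the ring oxygen.

What has to change to reach `CC[C@@H:5]1[N:4]=[N:8][C@@:6]2(C)C(=O)OC(=O)[C@@:7]12C`? Two new bonds are needed: C5-C7 forms and N8-C6 forms. C5-N4 drops to a single bond, and C7-C6 drops to a single bond as well. In the product the double bond stands between N4 and N8, and both formal charges are gone. At the saddle point the reacting atoms C5, N4, N8, C6 and C7 form a ring of five atoms.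

How high is the saddle point, and how does that height depend on the level named with it? A convention has to be fixed before either question can be taken up: the level is B3LYP-D3(BJ)/def2-SVP in the gas phase and the energies are given in electronic energy, unless something else is named; a barrier is counted from the separated molecules. The saddle point and the minima on both sides were optimised there, and every other level is a single point on those structures.

What does each other level do to the barrier? Taking the levels by name, set against B3LYP-D3(BJ)/def2-SVP, M06-2X/6-31G(d)//B3LYP-D3(BJ)/def2-SVP raises the barrier, counted from the separated molecules, by 1.5 kcal/mol, both in electronic energy in the gas phase. With the other basis set paired with the same functional name, set against B3LYP-D3(BJ)/def2-SVP, M06-2X/def2-TZVP//B3LYP-D3(BJ)/def2-SVP raises the barrier, counted from the separated molecules, by 5.4 kcal/mol, both in electronic energy in the gas phase. Next in the order, set against B3LYP-D3(BJ)/def2-SVP, PBE0-D3(BJ)/def2-TZVP//B3LYP-D3(BJ)/def2-SVP raises the barrier, counted from the separated molecules, by 1.9 kcal/mol, both in electronic energy in the gas phase. Two levels remain. For one of them, set against B3LYP-D3(BJ)/def2-SVP, ωB97X-D/6-311+G(d,p)//B3LYP-D3(BJ)/def2-SVP raises the barrier, counted from the separated molecules, by 3.4 kcal/mol, both in electronic energy in the gas phase. For the other, set against B3LYP-D3(BJ)/def2-SVP, ωB97X-D/def2-SVP//B3LYP-D3(BJ)/def2-SVP raises the barrier, counted from the separated molecules, by 2.9 kcal/mol, both in electronic energy in the gas phase.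

Where do the barriers themselves stand? The starting value is a barrier in electronic energy above the separated molecules at B3LYP-D3(BJ)/def2-SVP in the gas phase that comes to 6.3 kcal/mol. The single points then bring a barrier in electronic energy above the separated molecules at M06-2X/6-31G(d)//B3LYP-D3(BJ)/def2-SVP in the gas phase that comes to 7.8 kcal/mol. Beside it stands a barrier in electronic energy above the separated molecules at M06-2X/def2-TZVP//B3LYP-D3(BJ)/def2-SVP in the gas phase that comes to 11.7 kcal/mol. The calculation also yields a barrier in electronic energy above the separated molecules at PBE0-D3(BJ)/def2-TZVP//B3LYP-D3(BJ)/def2-SVP in the gas phase that comes to 8.2 kcal/mol. The fifth entry is a barrier in electronic energy above the separated molecules at ωB97X-D/6-311+G(d,p)//B3LYP-D3(BJ)/def2-SVP in the gas phase that comes to 9.7 kcal/mol. The sixth is a barrier in electronic energy above the separated molecules at ωB97X-D/def2-SVP//B3LYP-D3(BJ)/def2-SVP in the gas phase that comes to 9.2 kcal/mol.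

And what lies on the far side of the saddle point? The geometry's own level has a reaction energy in electronic energy between the separate, relaxed molecules of the two sides at B3LYP-D3(BJ)/def2-SVP in the gas phase that comes to -25.8 kcal/mol. In the same order of levels comes a reaction energy in electronic energy between the separate, relaxed molecules of the two sides at M06-2X/6-31G(d)//B3LYP-D3(BJ)/def2-SVP in the gas phase that comes to -35.0 kcal/mol. Then comes a reaction energy in electronic energy between the separate, relaxed molecules of the two sides at M06-2X/def2-TZVP//B3LYP-D3(BJ)/def2-SVP in the gas phase that comes to -28.0 kcal/mol. The computed value after that is a reaction energy in electronic energy between the separate, relaxed molecules of the two sides at PBE0-D3(BJ)/def2-TZVP//B3LYP-D3(BJ)/def2-SVP in the gas phase that comes to -29.4 kcal/mol. The next single point has a reaction energy in electronic energy between the separate, relaxed molecules of the two sides at ωB97X-D/6-311+G(d,p)//B3LYP-D3(BJ)/def2-SVP in the gas phase that comes to -32.2 kcal/mol. The remaining one has a reaction energy in electronic energy between the separate, relaxed molecules of the two sides at ωB97X-D/def2-SVP//B3LYP-D3(BJ)/def2-SVP in the gas phase that comes to -33.6 kcal/mol.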